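Question: for the addition of `CC=C=O` to `CC1=CC1`, how high is the barrier, and how long are the two new bonds at the transition state?

The forecaster could see the drawn structures, the list of bonds that change, the level and the medium. It could see no energy, no length, no bond order and no charge of the calculation. The whole step reads `C[CH:4]=[C:5]=O.C[C:6]1=[CH:7]C1>>C[C@H:4]1[C:5](=O)[C@H:7]2C[C@@:6]12C`, and partner A is `C[CH:4]=[C:5]=O`, which bears C4 and C5, and partner B is `C[C:6]1=[CH:7]C1`, which bears C6 and C7. From the drawing alone, C5 carries the oxygen and C4 a methyl group. In the three-membered ring, C6 carries a methyl group and C7 a hydrogen. C4-C6 forms and C5-C7 forms, so a four-membered ring is closed onto the three-membered one. The product is `C[C@H]1C(=O)[C@H]2C[C@]21C`.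

The forecaster reasoned that the carbon bearing the oxygen is the electrophilic centre of its molecule and should reach for the ring double bond at the outset. It therefore expected the bond from that carbon to be clearly forming at the saddle point, and it expected the other new bond to be still long there. The forecaster argued that both carbons of this second contact carry a methyl group, which should hold the contact back. It also thought that the developing positive character would be better placed on the methyl-bearing ring carbon. For the energy, the forecaster judged that the ring double bond should be an unusually willing partner for the addition, and that the methyl groups would add some cost. From one new bond being mostly unmade, the forecaster inferred that the saddle point would lie on the reactant side of the path.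

Now the calculation, beginning with geometry. For the bond from the oxygen-bearing carbon, the optimised saddle point has C5-C7 measuring 1.82 Å at the transition state, against C5-C7 measuring 1.50 Å at the product end of the path. On this distance, the blind forecast of 1.90 Å for C5-C7 at the transition state came out 0.08 Å too long, which counts as a hit. The contact between the two methyl-bearing carbons comes next: the same structure shows C4-C6 measuring 2.88 Å, and the path ends with C4-C6 measuring 1.55 Å at the product end of the path. The blind forecast of 2.65 Å for C4-C6 at the transition state came out 0.23 Å too short.

How far have the bonds come by a count of electrons? A word on definitions: charges are IAO charges and bond orders are Wiberg bond orders in the IAO basis, at B3LYP-D3(BJ)/def2-SVP. At the saddle point the bond order of C5-C7 at the transition state, 0.51, is larger than that of C4-C6, 0.13. The two bonds drawn double in the starting molecules stand at a C4-C5 bond order of 1.52 at the transition state and a C7-C6 bond order of 1.37. Electron density has moved between the molecules as well: partner A has taken up 0.26 e of charge at the transition state. The frontier orbitals of the separate molecules can be set beside this, since the gap from the HOMO of partner B to the LUMO of partner A at B3LYP-D3(BJ)/def2-SVP, 5.5 eV, is smaller than the gap from the HOMO of partner A to the LUMO of partner B at B3LYP-D3(BJ)/def2-SVP, 6.7 eV. Expressed as progress, on average the two forming bonds stand at 32% of their change in bond order at the transition state. As to where the saddle point lies on the path, the blind forecast that the transition state would be early holds: the transition state is early.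

That leaves the energy. By convention, barriers are counted from the separated molecules; unless something else is named they are given in electronic energy, in the gas phase, at ωB97M-V/def2-TZVP//B3LYP-D3(BJ)/def2-SVP. For the whole step the calculation finds a -53.3 kcal/mol reaction energy in electronic energy between the separate, relaxed molecules of the two sides at ωB97M-V/def2-TZVP//B3LYP-D3(BJ)/def2-SVP in the gas phase. The medium was also varied, and going from the gas phase to the SMD (solvation model based on density) continuum model of toluene at B3LYP-D3(BJ)/def2-SVP, in electronic energy, lowers the barrier, counted from the separated molecules, by 1.1 kcal/mol. In the second medium, going from the gas phase to the SMD (solvation model based on density) continuum model of acetonitrile at B3LYP-D3(BJ)/def2-SVP, in electronic energy, lowers the barrier, counted from the separated molecules, by 3.2 kcal/mol. Among the other functionals, one gives a 16.5 kcal/mol barrier in electronic energy above the separated molecules at M06-2X/def2-TZVP//B3LYP-D3(BJ)/def2-SVP in the gas phase. The climb asked about in the question comes out as a 16.0 kcal/mol barrier in electronic energy above the separated molecules at ωB97M-V/def2-TZVP//B3LYP-D3(BJ)/def2-SVP in the gas phase. Against that value, the blind forecast of 15.0 kcal/mol for the barrier in electronic energy above the separated molecules at ωB97M-V/def2-TZVP//B3LYP-D3(BJ)/def2-SVP in the gas phase came out 1.0 kcal/mol too low, which counts as a hit.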